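`[Pd:6]<-1([c:3]2cccc(c2)CN2S(=O)(=O)c3cscc3N(C)C2=O)([Br:5])(<-[CH2:2]=[CH:1]1C(OC)=O)<-[C:4]1N(C)C(C)=C(C)N1C`

A: The methyl ester on C1 and the sulfonyl urea ring, fused to a thiophene and tied by a methylene to the aryl ring, stay the same on both sides of this step. C1 and C2 also stay bonded to each other throughout.

B: The step reads `[Pd:6]<-1([c:3]2cccc(c2)CN2S(=O)(=O)c3cscc3N(C)C2=O)([Br:5])(<-[CH2:2]=[CH:1]1C(OC)=O)<-[C:4]1N(C)C(C)=C(C)N1C>>[Pd:6]<-12([Br:5])(<-[C:4]3N(C)C(C)=C(C)N3C)<-[c:3]3(cc(CN4S(=O)(c5c(csc5)N(C4=O)C)=O)cc[cH]31)[CH2:2][C@@H:1]2C(OC)=O`.

A: The step is the shift of an aryl carbon from palladium to a bound alkene.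

B: Arrows mark ligand atoms that lend electrons to the metal, and arrows from neighbouring carbons stand together for one side-on hold.

A: Behind both energies and geometries stands the neural network potential OrbMol v2.

B: The ligands of Pd6 at the start include a tetramethyl imidazolylidene carbene and bromide. As drawn, C3-C2 forms, Pd6-C2 breaks, Pd6-C3 loosens, Pd6-C1 becomes a σ bond and C1-C2 drops from a double to a single bond.

A: The drawing leaves some things open. Which atoms stand across Pd6 from one another?

B: At the start C3 stands across Pd6 from Br5, at the end C1 from C4; rearranged forms were left out.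

A: Does the alkene have to turn before C3 meets C2?

B: The alkene starts near the plane of the other ligands, so no turn from an upright form is in the barrier.

A: Where does the aryl ring end up?

B: The ring that moved stays on Pd6 at the end, side-on through C3 and its neighbour.

A: How does the new bond between C3 and C2 come together?

B: At the outset C3-C2 is 2.75 Å, at the top 1.96 Å, at the finish 1.52 Å.

A: And the bonds from Pd6 to those carbons?

B: At the outset Pd6-C3 is 2.03 Å, at the top 2.10 Å. At the outset Pd6-C2 is 2.30 Å, at the top 2.30 Å, at the finish 2.71 Å.

A: What happens at the alkene carbons?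

B: At the top C1-C2 measures 1.43 Å; it is 1.36 Å at the outset and 1.52 Å at the finish. Pd6-C1 is 2.12 Å at the top and 2.08 Å at the finish.

A: And the ligands that stay on the metal?

B: At the top Pd6-Br5 comes to 2.47 Å; it is 2.54 Å at the outset and 2.44 Å at the finish. Pd6-C4 runs from 1.99 Å at the outset to 2.03 Å at the top and to 2.07 Å at the finish.

A: OrbMol v2 approximates ωB97M-V/def2-TZVPD; a small network taught at that level on similar steps corrected its electronic energies.

B: What does the climb cost?

A: Gas-phase electronic energy is meant, counted from the starting form, unless noted.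

B: The step crosses a saddle point 12.8 kcal/mol above the start in electronic energy. It carries a barrier that comes to 13.7 kcal/mol in free energy (298 K, one atmosphere, Grimme's treatment of low modes).

A: The barrier comes from a single starting conformer.

B: The end lies 9.3 kcal/mol below the start in electronic energy. The free energy of the step at 298 K comes to -9.0 kcal/mol.

A: The thermal terms were taken from the uncorrected potential.

B: The finished form faces an activation barrier of 22.1 kcal/mol in electronic energy for the way back.

A: This is one step of the cycle, from a complex taken as formed.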